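`CC(=O)/[CH:8]=[N+:4](/C)[O-:5].C[C:7]#[CH:9]`

Two bonds have to be made here, C8-C7 and O5-C9. No bond is cut outright, but three existing ones give up bond order to pay for the new pair. C8-N4 is drawn double in the starting material and single in the ring. C7-C9 is drawn triple in the alkyne and double in the ring. The third, N4-O5, is drawn single on both sides.

The starting materials are `CC(=O)/[CH:8]=[N+:4](/C)[O-:5]`, which carries an acetyl group on C8 and a methyl group on N4, and propyne, `C[C:7]#[CH:9]`. In propyne C7 bears the methyl group and C9 bears the hydrogen. The product is `CC(=O)[C@@H:8]1[N:4](C)[O:5][CH:9]=[C:7]1C`, a five-membered ring in which O5 is bonded to C9 and C8 is bonded to the methyl-bearing C7. At the transition state the reacting atoms form a ring of five atoms, and the acetyl carbonyl group is s-trans to the C8-N4 double bond.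

For somebody who wants to picture this ring closure, three things are open. Where on the path does the top of the hill sit, and how high is it? How long are the two new bonds there? Does the carbon-carbon bond close in a separate move from the carbon-oxygen bond, or do the two go as a pair?

Two conventions come before any values. For everything below, by bond order is meant the Wiberg bond order in the IAO basis. As for the energy scale, energies are given in electronic energy at B3LYP-D3(BJ)/def2-SVP in the gas phase, unless something else is named, and a barrier is counted from the complex of the two partners.

Now walk from the reactant end toward the ring and stop at the crest, looking at the two gaps between the partners. 42% into the stretch of the path in which the bonds change, the electronic energy at B3LYP-D3(BJ)/def2-SVP in the gas phase stands at 16.9 kcal/mol above the complex of the two partners; C8-C7 is 2.24 Å long (bond order 0.31), O5-C9 is 2.02 Å long (0.37). This is the saddle point itself, and the climb to it comes out as a 16.9 kcal/mol barrier in electronic energy above the complex of the two partners at B3LYP-D3(BJ)/def2-SVP in the gas phase. A single-point energy on the same geometries puts beside it a 19.4 kcal/mol barrier in electronic energy above the complex of the two partners at ωB97M-V/def2-TZVP//B3LYP-D3(BJ)/def2-SVP in the gas phase.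

The next thing to settle is the order of events at the two ends of the alkyne, the methyl-bearing end and the hydrogen-bearing end. On that question the calculation finds that along the path O5-C9 and C8-C7 change together.

What remains is the product end of the path. The things to look at there are again the two contacts that close the ring, and where the energy stands relative to the starting complex. 96% into the stretch of the path in which the bonds change, the electronic energy at B3LYP-D3(BJ)/def2-SVP in the gas phase stands at 27.7 kcal/mol below the complex of the two partners; C8-C7 is 1.62 Å long (bond order 0.90), O5-C9 is 1.46 Å long (0.98).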